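Start with the drawing: `C[N+:1](C)(C)[N-:9][C:6](=[O:8])[CH2:4]C1OCCO1>>C[N:1](C)C.C1COC([CH2:4][N:9]=[C:6]=[O:8])O1`. On the left, N1 carries three methyl groups and a formal positive charge. It is bonded to N9, which carries the formal negative charge and is bonded to the carbonyl carbon C6. Besides O8, C6 holds the methylene carbon C4, and C4 holds the group that varies. Here that group is the 1,3-dioxolan-2-yl ring, a five-membered ring attached through the carbon between its two oxygens. The partner in this comparison is `CCC[CH2:4][C:6](=[O:8])[N-:9][N+:1](C)(C)C`, with the same skeleton and a propyl chain on C4.

On the right, trimethylamine has gone and C4 sits on N9 of an isocyanate. C4-N9 forms, while C4-C6 and N9-N1 break. C6-N9 rises to a double bond. The group that was changed therefore sits directly on a carbon that swaps one bond partner for another.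

That leaves three things to settle. How high is the barrier with each group? Where do the bonds at C4 stand against N9-N1 at the transition state? What happens to the charge on C4?

For the energies that follow, the level is ωB97M-V/def2-TZVP//B3LYP-D3(BJ)/def2-SVP in the gas phase, the energies are given in electronic energy and a barrier is counted from the reactant at its lowest located minimum, unless something else is named. In the calculation, from the propyl member to the 1,3-dioxolan-2-yl member the barrier in electronic energy above the reactant at its lowest located minimum at ωB97M-V/def2-TZVP//B3LYP-D3(BJ)/def2-SVP in the gas phase goes up by 2.3 kcal/mol, from 37.2 kcal/mol to 39.5 kcal/mol.

Now to the transition state of each member, where the charges are IAO charges and the bond orders are of Wiberg's kind, in the IAO basis, at B3LYP-D3(BJ)/def2-SVP. The group hangs on C4, and the bonds to check are the two at that carbon, C4-C6 and C4-N9. N9-N1 is further along than C4-C6 at the transition state of the 1,3-dioxolan-2-yl member, and at the transition state of the 1,3-dioxolan-2-yl member, N9-N1 is further along than C4-N9. For the chain, N9-N1 is further along than C4-C6 at the transition state of the propyl member, and N9-N1 is further along than C4-N9 at the transition state of the propyl member. Along the path, the transition state is central in both members. Across the pair, the two members are about the same in the mean share of their change in bond order that the three forming and breaking bonds have made, the charge on C6, the charge on N9, the charge on N1 and the synchronicity, all at the transition state.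

The atom carrying the group comes next. The charge on C4 at the transition state of the propyl member, -0.19 e, is more positive than that at the transition state of the 1,3-dioxolan-2-yl member, -0.23 e.

The step ends with the isocyanate and trimethylamine apart. For that end point, the reaction energy in electronic energy between the separate, relaxed molecules of the two sides at ωB97M-V/def2-TZVP//B3LYP-D3(BJ)/def2-SVP in the gas phase for the 1,3-dioxolan-2-yl member, -16.1 kcal/mol, is lower than that for the propyl member, -14.6 kcal/mol.

Back at the barrier, the barrier in electronic energy above the reactant at its lowest located minimum at B3LYP-D3(BJ)/def2-SVP in the gas phase for the propyl member, 33.3 kcal/mol, is lower than that for the 1,3-dioxolan-2-yl member, 35.6 kcal/mol.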